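How far along its path does the saddle point of this step lie, and where does that place the step among the others of its class?

At the reactant end of the path, before any bond has started to change, the molecule is `COc1ccc(C2=CCC(=O)O[C@@H]2C)cc1`, a six-membered ring holding one ester linkage and one carbon-carbon double bond. The step as drawn, with its reacting atoms labelled, is `COc1ccc([C:4]2=[CH:8][CH2:9][C:6](=O)[O:5][C@@H:7]2C)cc1>>COc1ccc(/[C:4]([CH:8]=[CH2:9])=[CH:7]/C)cc1.O=[C:6]=[O:5]`. The step drawn here, read from left to right, is a retro-hetero-Diels-Alder loss of carbon dioxide from a 3,6-dihydro-2-pyranone to a diene.

Going round the ring of the reactant, C4 is double-bonded to C8, C8 is joined to the methylene carbon C9, C9 to the carbonyl carbon C6, C6 to the ring oxygen O5, O5 to C7, and C7 back to C4. The substituents are few. C4 bears a phenyl ring with a methoxy group para to the point of attachment. C8 bears one hydrogen and C9 two. C6 bears the carbonyl oxygen, which carries no label. C7 bears a methyl group and one hydrogen, and it is the one stereocentre drawn.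

Two bonds break in this step: C9-C6 and C7-O5. No new link appears between atoms that were apart in the reactant. The other four changes are changes of order: C9-C8 rises to a double bond, C4-C7 rises to a double bond, O5-C6 rises to a double bond, and C8-C4 drops to a single bond.

Two molecules leave the ring. C6 departs with O5 and the carbonyl oxygen as `O=C=O`, carbon dioxide. The atoms C9, C8, C4 and C7 stay joined as a chain in the diene `[CH2:9]=[CH:8]/[C:4](=[CH:7]\C)c1ccc(OC)cc1`. In that diene, C9 is a methylene end with no substituent, C8 bears its one hydrogen, C4 keeps the methoxyphenyl group, and C7 keeps the methyl group and its hydrogen.

Of the two breaking bonds, C9-C6 joins a methylene carbon to the carbonyl carbon. C7-O5 joins the ring oxygen to the carbon bearing the methyl group, and that carbon stands next to C4 with its methoxyphenyl group.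

A bond's progress is the share made of its change in Wiberg bond order from end to end of the path; the energies, electronic, in the gas phase, at B3LYP-D3(BJ)/def2-SVP, count from the minimum at the reactant end of the path. 45.2 kcal/mol up to the saddle point, +3.3 kcal/mol from end to end of the path. The saddle point in numbers: C9-C6 1.80 Å (bond order 0.59) and C7-O5 2.23 Å (bond order 0.24). The 409 steps of its class, computed alike, have a median of 53% for how far the two breaking bonds have come at the saddle point, and eight of ten lie between 50% and 56%; here it is 56% on the mean: this step lies at the upper edge of that span, within a point of its end. Up to a reaction energy of -0.4 kcal/mol, their median, these steps make up the half with the lower reaction energies, with saddle points at a median of 53%; the other half at 54%: within a point of each other: in this class the two halves do not part; this step is of the half with the higher reaction energies. Three classes, computed alike and ordered by their median reaction energies, each with that median and, behind it, the median of how far the bonds have come at its saddle points: 222 steps of the kind a diimide reduction of an alkene: -71.4 kcal/mol, 21%; 195 steps of the kind a rearrangement of an isocyanide to a nitrile: -19.3 kcal/mol, 61%; this step's own class, 409 steps: -0.4 kcal/mol, 53%. Over the steps of this step's class the bond in C9-C6's place is the further along at the saddle point in 0 of every 100, the one in C7-O5's place in 100; in 0 the two are level or no call can be made; in this step C7-O5 is the further along. A next step of this step's class has 3 points to allow for around the class's median: eight of ten or more of its steps keep within that.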